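`O=C1CC[N+:3](=[CH2:6])[N-:1]1.C[C:9]([N+](=O)[O-])=[CH2:8]`

The bonds to be made are C6-C9 and N1-C8, and the step as drawn is `O=C1CC[N+:3](=[CH2:6])[N-:1]1.C[C:9]([N+](=O)[O-])=[CH2:8]>>C[C@:9]1([N+](=O)[O-])[CH2:6][N:3]2CCC(=O)[N:1]2[CH2:8]1`. C6-N3 drops to a single bond and C9-C8 drops to a single bond, while the drawing shows no bond that breaks outright. As drawn, from left to right, this step is a 1,3-dipolar cycloaddition of an azomethine imine to an alkene.

Take the partners one at a time. The cyclic partner, `O=C1CC[N+:3](=[CH2:6])[N-:1]1`, is a five-membered ring with a carbonyl group. N3 carries the formal positive charge and the exocyclic methylene carbon C6. N1 carries the formal negative charge and is bonded to N3 and to the carbonyl carbon. C6, N3 and N1 therefore make up a three-atom unit with N3 in the middle. The alkene, `C[C:9]([N+](=O)[O-])=[CH2:8]`, has two unlike carbons in its double bond: C8 is a terminal methylene, and C9 bears a methyl group and the nitro group.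

The pairing as drawn puts the terminal C8 on N1 and the substituted C9 on C6, so a new ring closes through C6, C9, C8, N1 and N3. In the product, C6 and C8 are the two methylene neighbours of C9, N3 and N1 stay bonded to each other, and C9 is a stereocentre. The transition state on this path has the exo shape, with the nitro group as the reference group.

For the energies, unless something else is named, an energy here is an electronic energy at B3LYP-D3(BJ)/def2-SVP in the gas phase and a barrier is counted from the complex of the two partners. Throughout, the bond orders are of Wiberg's kind, in the IAO basis.

The atoms to watch along the path are C6 with C9, and N1 with C8. The point at 1% of the stretch of the path in which the bonds change has an electronic energy at B3LYP-D3(BJ)/def2-SVP in the gas phase of 2.7 kcal/mol above the complex of the two partners, with 2.92 Å for C6-C9 (bond order 0.04), 2.43 Å for N1-C8 (0.11).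

Where on this stretch does the transition state lie? 44% of the stretch of the path in which the bonds change lies before the transition state.

How far have the two forming bonds come at the transition state? The two forming bonds have made 36% of their change in bond order at the transition state, on average: by that measure (under 40% early, over 60% late) it is early; where it lies on the way, in per cent of the stretch, is another measure.

How high is the transition state? The climb comes out as a 10.0 kcal/mol barrier at B3LYP-D3(BJ)/def2-SVP in the gas phase, in electronic energy, above the complex of the two partners. Beside it stands a 12.7 kcal/mol barrier at ωB97M-V/def2-TZVP//B3LYP-D3(BJ)/def2-SVP in the gas phase, in electronic energy, above the complex of the two partners. The path has a single stage.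

Beyond the transition state, the atoms to return to are again C6 with C9, and N1 with C8. The point at 50% of the stretch of the path in which the bonds change has an electronic energy at B3LYP-D3(BJ)/def2-SVP in the gas phase of 9.4 kcal/mol above the complex of the two partners, with 2.37 Å for C6-C9 (bond order 0.31), 1.85 Å for N1-C8 (0.58). The path goes on beyond the point at 50% of that stretch: the energy there is still 41.5 kcal/mol above the minimum at the product end of the path. The calculation gives a reaction energy of -32.1 kcal/mol at B3LYP-D3(BJ)/def2-SVP in the gas phase, in electronic energy, between the minima at the two ends of the path.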